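Two bonds have to be made in `COC(=O)[C:7]#[N+:4][N-:9]C.Fc1cccc([CH:8]=[O:5])c1>>COC(=O)[C:7]1=[N:4][N:9](C)[C@@H:8](c2cccc(F)c2)[O:5]1`: C7-O5 and N9-C8. As drawn, from left to right, this step is a 1,3-dipolar cycloaddition of a nitrile imine to a carbonyl group. In `C[N-:9][N+:4]#[C:7]C(=O)OC`, C7 is drawn with a triple bond to N4, which bears the formal positive charge and is joined by a single bond to N9, which bears the formal negative charge. C7 also carries a methyl ester group, and N9 carries a methyl group. The other molecule, `[O:5]=[CH:8]c1cccc(F)c1`, is an aromatic aldehyde: C8 has a double bond to O5 and bears one hydrogen and a benzene ring, and on that ring a fluorine stands meta to C8. C7 and N9 are the two ends of the three-atom chain, and C8 and O5 are the two atoms of the carbonyl group. C7 takes O5 and N9 takes C8, O5-C8 drops to a single bond, and C7-N4, drawn triple in the reactant, is drawn double in the product. New in `COC(=O)[C:7]1=[N:4][N:9](C)[C@@H:8](c2cccc(F)c2)[O:5]1` is a five-membered ring of C7, N4, N9, C8 and O5, drawn with no formal charges. In this ring C7 bears the ester group, and C8 is a stereocentre, drawn as one configuration, with its hydrogen and its fluorinated aryl group. Both barriers are electronic energies in the gas phase, counted from the separated molecules, on geometries from B3LYP-D3(BJ)/def2-SVP. The barrier of this step: 10.6 kcal/mol at M06-2X/def2-TZVP; 7.6 kcal/mol at ωB97M-V/def2-TZVP; the move, -3.0 kcal/mol. Of its class 60 steps are computed alike: for them that move has a median of -2.3 kcal/mol, and eight of ten lie between -3.3 kcal/mol and -1.5 kcal/mol: this step lies inside that span. The barrier at ωB97M-V/def2-TZVP of a next step computed alike is estimated by its barrier at M06-2X/def2-TZVP with the class's median added, give or take 1.0 kcal/mol: among the steps counted the allowance covered eight of ten or more. Left as they are, this step's two barriers are 3.0 kcal/mol apart; the sum with the median is 8.3 kcal/mol, 0.7 kcal/mol the distance left: within the allowance. The 60 steps counted do not include this step.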